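Question: for the ring opening `CCO[C:5]1(C)[O:4][NH:1]1>>CC/[O+]=[C:5](/C)[NH:1][O-:4]`, how high is the barrier, and how far does that number move when the level of theory is changed on the same set of optimised structures?

Answer. In the reactant `CCO[C:5]1(C)[O:4][NH:1]1`, C5 carries four substituents: an ethoxy group, a methyl group, the ring oxygen O4 and the ring nitrogen N1. N1 bears one hydrogen and is itself bonded to O4, so C5, O4 and N1 close a ring of three atoms. In the product `CC/[O+]=[C:5](/C)[NH:1][O-:4]`, N1 still joins C5 to O4, but the C5-O4 bond breaks. O4 is then drawn with a negative formal charge. The positive formal charge is drawn on the ethoxy oxygen, which is now doubly bonded to C5. The methyl group and the ethyl group are untouched. At the saddle point the reacting atoms form a ring of three atoms.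

The saddle point and the minima on both sides of it were optimised at one level, and every other level is a single point on those structures. Before any energy, the convention: the level is B3LYP-D3(BJ)/def2-SVP in the gas phase and the energies are given in electronic energy, unless something else is named; a barrier is counted from the minimum at the reactant end of the path.

How high is the climb at the level of the geometries, and what do the two other levels give for it? According to the calculation, keeping the structures of the saddle point and of the minima on both sides as B3LYP-D3(BJ)/def2-SVP gave them, the barrier in electronic energy above the minimum at the reactant end of the path in the gas phase is 34.5 kcal/mol at B3LYP-D3(BJ)/def2-SVP, 37.8 kcal/mol at M06-2X/def2-TZVP and 35.2 kcal/mol at ωB97M-V/def2-TZVP.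

Where does the product end lie relative to the reactant end? At the level of the geometries the calculation gives a reaction energy of -2.6 kcal/mol in electronic energy between the minima at the two ends of the path at B3LYP-D3(BJ)/def2-SVP in the gas phase. The next level yields a reaction energy of 3.4 kcal/mol in electronic energy between the minima at the two ends of the path at M06-2X/def2-TZVP//B3LYP-D3(BJ)/def2-SVP in the gas phase. The last of the three yields a reaction energy of 3.6 kcal/mol in electronic energy between the minima at the two ends of the path at ωB97M-V/def2-TZVP//B3LYP-D3(BJ)/def2-SVP in the gas phase.

What remains is the shift of the barrier against the level of the geometries, in the same order of levels. For this saddle point, going from B3LYP-D3(BJ)/def2-SVP to M06-2X/def2-TZVP//B3LYP-D3(BJ)/def2-SVP, in electronic energy in the gas phase, raises the barrier, counted from the minimum at the reactant end of the path, by 3.3 kcal/mol. For the other level, going from B3LYP-D3(BJ)/def2-SVP to ωB97M-V/def2-TZVP//B3LYP-D3(BJ)/def2-SVP, in electronic energy in the gas phase, moves the barrier, counted from the minimum at the reactant end of the path, by 0.7 kcal/mol, which counts as about the same.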